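In the step `CC/[CH:6]=[CH:9]\[CH:8]=[CH2:7].CC(=O)[C:2]#[CH:1]>>CC[C@H:6]1[CH:9]=[CH:8][CH2:7][C:2](C(C)=O)=[CH:1]1`, an ethyl group sits on C6 at one end of the diene, and C7 at the other end is a bare methylene. On the alkyne the acetyl group sits on C2, and C1 carries a hydrogen. Two bonds form, C7-C2 and C6-C1, and they close a six-membered ring in `CC[C@H:6]1[CH:9]=[CH:8][CH2:7][C:2](C(C)=O)=[CH:1]1`. C8-C9 rises to a double bond, while C7-C8 and C9-C6 drop to single bonds. C2-C1, a triple bond on the left, stands as a double bond on the right. The step drawn here, read from left to right, is a Diels-Alder reaction with an alkyne as the dienophile. Turning an acyl group about its bond to the alkyne carbon can give more than one saddle point, and only one of them is given here, so its barrier is not shown to be the lowest; in a check of twelve reactions of ester and ketone alkynes (b3lyp-d3bj with def2-svp, three starts each, one group turned) two or three were found, the next about as high as the lowest on ten.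

The forecaster reasoned that the ethyl group on C6 would point inward in the arrangement needed for ring closure and would cost energy there. The forecaster judged that the acetyl group would lower the empty orbital of the alkyne and pull the barrier down. The forecaster argued that joining C6 to C1 was the less favoured orientation and would add a little to the barrier. The forecaster concluded that the barrier would come from a balance of the ketone's activation against these two costs. The forecaster reasoned that trading pi bonds for two new sigma bonds would release energy, and that the weak alkyne pi bond and the conjugation of the ring double bond with the ketone would add to the gain. The forecaster assumed that the lost conjugation of the alkyne with the ketone would temper this only slightly.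

Energies are given in electronic energy at ωB97M-V/def2-TZVP//B3LYP-D3(BJ)/def2-SVP in the gas phase and a barrier is counted from the separated molecules, unless something else is named. The calculation arrives at a barrier that comes to 22.6 kcal/mol in electronic energy above the separated molecules at ωB97M-V/def2-TZVP//B3LYP-D3(BJ)/def2-SVP in the gas phase. On the height of the barrier itself, the blind forecast of 24.0 kcal/mol for the barrier in electronic energy above the separated molecules at ωB97M-V/def2-TZVP//B3LYP-D3(BJ)/def2-SVP in the gas phase lies 1.4 kcal/mol over the calculated value and counts as a hit.

This one saddle point carries other numbers once the kind of energy changes. Zero-point energy comes in with a barrier that comes to 23.8 kcal/mol in electronic energy with zero-point energy above the separated molecules at ωB97M-V/def2-TZVP//B3LYP-D3(BJ)/def2-SVP in the gas phase. Enthalpy is the next kind, with a barrier that comes to 23.2 kcal/mol in enthalpy above the separated molecules at ωB97M-V/def2-TZVP//B3LYP-D3(BJ)/def2-SVP in the gas phase. At B3LYP-D3(BJ)/def2-SVP in the gas phase, enthalpy in place of electronic energy moves the barrier, counted from the separated molecules, by 0.6 kcal/mol: the two values count as about the same.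

The free energy of activation is the difference in Gibbs free energy between the saddle point and the separated molecules at a stated temperature and standard state. The harmonic treatment yields a barrier that comes to 36.6 kcal/mol in free energy (harmonic, 1 atm) above the separated molecules at ωB97M-V/def2-TZVP//B3LYP-D3(BJ)/def2-SVP in the gas phase. At B3LYP-D3(BJ)/def2-SVP in the gas phase, free energy (harmonic, 1 atm) in place of electronic energy raises the barrier, counted from the separated molecules, by 14.0 kcal/mol. A separate treatment of the low modes yields a barrier that comes to 37.4 kcal/mol in free energy (low modes after Grimme, 1 atm) above the separated molecules at ωB97M-V/def2-TZVP//B3LYP-D3(BJ)/def2-SVP in the gas phase. A change of standard state brings a barrier that comes to 34.7 kcal/mol in free energy (harmonic, 1 M) above the separated molecules at ωB97M-V/def2-TZVP//B3LYP-D3(BJ)/def2-SVP in the gas phase. The same change, applied to the treatment of the low modes, brings a barrier that comes to 35.5 kcal/mol in free energy (low modes after Grimme, 1 M) above the separated molecules at ωB97M-V/def2-TZVP//B3LYP-D3(BJ)/def2-SVP in the gas phase.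

The geometries can stay as they are while the level changes. One set of structures, the saddle point and the minima on both sides as optimised at B3LYP-D3(BJ)/def2-SVP, gives a barrier in electronic energy above the separated molecules in the gas phase of 15.8 kcal/mol at B3LYP-D3(BJ)/def2-SVP, 24.4 kcal/mol at B3LYP/6-31G(d), 14.8 kcal/mol at B3LYP-D3(BJ)/6-31G(d), 16.3 kcal/mol at PBE0-D3(BJ)/def2-TZVP and 22.6 kcal/mol at ωB97M-V/def2-TZVP. Two of these values can be set against the level of the geometry. In the first comparison, with B3LYP-D3(BJ)/def2-SVP as the reference, B3LYP/6-31G(d)//B3LYP-D3(BJ)/def2-SVP gives a barrier, counted from the separated molecules, that is 8.6 kcal/mol higher, in electronic energy in the gas phase. In the second comparison, with B3LYP-D3(BJ)/def2-SVP as the reference, PBE0-D3(BJ)/def2-TZVP//B3LYP-D3(BJ)/def2-SVP moves the barrier, counted from the separated molecules, by no more than 0.5 kcal/mol, in electronic energy in the gas phase: the two values count as about the same.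

The step leads to a -65.3 kcal/mol reaction energy in electronic energy between the minima at the two ends of the path at ωB97M-V/def2-TZVP//B3LYP-D3(BJ)/def2-SVP in the gas phase. The geometry's own level gives a -65.8 kcal/mol reaction energy in electronic energy between the minima at the two ends of the path at B3LYP-D3(BJ)/def2-SVP in the gas phase. The calculation also has a -69.1 kcal/mol reaction energy in electronic energy between the separate, relaxed molecules of the two sides at ωB97M-V/def2-TZVP//B3LYP-D3(BJ)/def2-SVP in the gas phase. The blind forecast of -46.0 kcal/mol for the reaction energy in electronic energy between the separate, relaxed molecules of the two sides at ωB97M-V/def2-TZVP//B3LYP-D3(BJ)/def2-SVP in the gas phase lies 23.1 kcal/mol over the calculated value.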